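`CCC[C:2]([C-:8](C(F)(F)F)[N+:9](C)=[CH2:4])=[O:7]>>CCC[C:2]1=[C:8](C(F)(F)F)[N:9](C)[CH2:4][O:7]1`

`C[N+:9](=[CH2:4])[C-:8](C(F)(F)F)[C:2](C1OCCO1)=[O:7]>>C[N:9]1[CH2:4][O:7][C:2](C2OCCO2)=[C:8]1C(F)(F)F`

The two reactions shown share their class: either one, taken from left to right as drawn, is a ring closure of an acyl azomethine ylide to a 4-oxazoline.

The propyl member and the 1,3-dioxolan-2-yl member share one reacting core: the labelled atoms C2, O7, C8, N9 and C4, with a trifluoromethyl group on C8 and a methyl group on N9. Left-hand side, both members: an open chain with formal charges. C8 carries the negative charge and N9 the positive one, C4 is a methylene end double-bonded to N9, and C2 is a carbonyl carbon, double-bonded to O7 and singly bonded to C8. Right-hand side, both members: a neutral five-membered ring. Its ring atoms, in order, are O7, C2, C8, N9 and C4. The new bond is C4-O7, which forms and closes the ring. C8-C2 rises to a double bond. N9-C4 drops to a single bond, and C2-O7 drops to a single bond. Nothing drawn breaks: each pair of atoms bonded on the left stays bonded on the right.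

The one changed group sits on C2. In the propyl member it is an unbranched chain of three carbons. In the 1,3-dioxolan-2-yl member it is a saturated five-membered ring with two oxygens, joined through the carbon between them. On the left-hand side, its attachment point C2 is the carbonyl carbon; on the right-hand side, C2 is a ring atom at one end of the C8-C2 double bond. On both sides, then, the group stands directly on an atom whose bonds change.

Reaction energies are ranked with their signs, the more negative being the lower, and not ranked at 1.0 kcal/mol or less apart; the same structures, those optimised in the gas phase, are used in both media; the reaction energies compared are electronic ones, from the single level B3LYP-D3(BJ)/def2-SVP; both reaction energies are defined alike: the difference between the reactant and the product, each at its lowest located minimum, with the left-hand side subtracted.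

In the gas phase, -11.6 kcal/mol is computed as the reaction energy of the propyl member, -9.5 kcal/mol as that of the 1,3-dioxolan-2-yl member: the propyl member is lower in reaction energy by 2.1 kcal/mol.

The propyl member has a reaction energy of -7.6 kcal/mol in a conductor-like polarizable continuum model of acetonitrile, the 1,3-dioxolan-2-yl member one of -5.5 kcal/mol; the propyl member's reaction energy is the lower of the two, by 2.1 kcal/mol.

The difference, the 1,3-dioxolan-2-yl member's reaction energy less the propyl member's, is what a formal exchange would cost or give: the 1,3-dioxolan-2-yl member's reaction forwards together with the propyl member's backwards.

The step from the gas phase to the conductor-like model of acetonitrile changes the reaction energy of the propyl member by +4.0 kcal/mol and that of the 1,3-dioxolan-2-yl member by +4.0 kcal/mol; the difference is +2.1 kcal/mol both times: unchanged to the tenth.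

The count for this class covers 30 pairs built from 33 reactions: a reaction energy shifts by 4.0 kcal/mol in the median, a difference by 0.6 kcal/mol (sizes only); eight in ten differences change by 0.7 kcal/mol at most; 23 pairs can be ranked in the gas phase, and in the conductor-like model of acetonitrile the ranking is unchanged in 21, reversed in none and lost, as too close, in 2; this pair was itself counted for the class.

If a further pair from the class is to be judged, take the difference in the conductor-like model of acetonitrile to be its value in the gas phase: within 0.7 kcal/mol of that value eight times out of ten; in 21 of the 23 ranked pairs the lower member stays the same; single reaction energies are shifted at least twice as much, 4.0 kcal/mol against 0.6 kcal/mol in the median; whether the continuum model is right in itself, these counts do not say.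

The rule holds exactly here: the difference is the same to the tenth at both settings; in the gas phase as in the conductor-like model of acetonitrile, the lower reaction energy belongs to the propyl member.

How often such an estimate holds was counted on some computed cases of the class; for further cases it may hold less often.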